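Student: How high is the barrier of this step, and how can one saddle point carry several numbers?

Tutor: Before any number, let us read the drawing together: `C/[N:9]=[N+:4](\C)[N-:3]C1CC1.CO[CH:8]=[CH2:1]>>CO[C@H:8]1[N:9](C)[N:4](C)[N:3](C2CC2)[CH2:1]1`. The chain of three nitrogens has a methyl group on N9 and a methyl group on N4, and N4 also carries the formal positive charge. N3 carries the cyclopropyl group and the formal negative charge. In the other molecule, C8 bears the methoxy group and C1 is a bare methylene end. Two bonds form, N9-C8 and N3-C1. N9-N4 drops to a single bond, and C8-C1 drops to a single bond. The product holds a ring of five atoms, three nitrogens and two carbons.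

As drawn, from left to right, this step is a 1,3-dipolar cycloaddition of an azimine to an alkene.

The transition state is exo, with methoxy as the reference group.

What might one say from the structures alone? The forecaster reasoned that the dipole would have a high-lying occupied orbital. It reasoned that the alkene would have one as well, so that the orbital match should be less than ideal. The forecaster judged that some of the driving force would come from the strong dipole character of the nitrogen chain. The forecaster argued that two new sigma bonds would be paid for with a carbon-carbon pi bond, a nitrogen-nitrogen pi bond and the charge separation of the dipole. It reasoned that two nitrogen-nitrogen single bonds in a row would be weak and would suffer lone pair repulsion. The forecaster expected the delocalization of the open dipole to be lost. It concluded that the step should run downhill and release no great amount of energy.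

Now we fix what a number will mean. The level is ωB97M-V/def2-TZVP//B3LYP-D3(BJ)/def2-SVP in the gas phase, the energies are given in electronic energy and a barrier is counted from the separated molecules, unless something else is named. The climb comes out in the calculation as a 12.3 kcal/mol barrier at ωB97M-V/def2-TZVP//B3LYP-D3(BJ)/def2-SVP in the gas phase, in electronic energy, above the separated molecules. On this height, the blind forecast of 13.0 kcal/mol for the barrier in electronic energy above the separated molecules at ωB97M-V/def2-TZVP//B3LYP-D3(BJ)/def2-SVP in the gas phase proved 0.7 kcal/mol too high, which counts as a hit.

Here is the answer to your second question. Keep the geometries fixed and change only the level. The barrier in electronic energy above the separated molecules in the gas phase, always with the saddle point and the minima on both sides as optimised at B3LYP-D3(BJ)/def2-SVP, comes to 6.6 kcal/mol at B3LYP-D3(BJ)/def2-SVP, 15.3 kcal/mol at B3LYP/6-31G(d), 9.3 kcal/mol at M06-2X/6-311+G(d,p), 12.4 kcal/mol at M06-2X/def2-TZVP and 12.3 kcal/mol at ωB97M-V/def2-TZVP.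

Each of the others can be laid beside the level that optimised the geometries. To begin with, set against B3LYP-D3(BJ)/def2-SVP, B3LYP/6-31G(d)//B3LYP-D3(BJ)/def2-SVP raises the barrier, counted from the separated molecules, by 8.7 kcal/mol; both barriers are in electronic energy in the gas phase. Then comes the next comparison: set against B3LYP-D3(BJ)/def2-SVP, M06-2X/6-311+G(d,p)//B3LYP-D3(BJ)/def2-SVP raises the barrier, counted from the separated molecules, by 2.7 kcal/mol; both barriers are in electronic energy in the gas phase. The last one runs the same way: set against B3LYP-D3(BJ)/def2-SVP, M06-2X/def2-TZVP//B3LYP-D3(BJ)/def2-SVP raises the barrier, counted from the separated molecules, by 5.8 kcal/mol; both barriers are in electronic energy in the gas phase.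

That leaves the place where the step leads.

The path ends at a -32.9 kcal/mol reaction energy at ωB97M-V/def2-TZVP//B3LYP-D3(BJ)/def2-SVP in the gas phase, in electronic energy, between the minima at the two ends of the path.

The optimisation level has a -26.8 kcal/mol reaction energy at B3LYP-D3(BJ)/def2-SVP in the gas phase, in electronic energy, between the minima at the two ends of the path.

The two sides show a -46.9 kcal/mol reaction energy at ωB97M-V/def2-TZVP//B3LYP-D3(BJ)/def2-SVP in the gas phase, in electronic energy, between the separate, relaxed molecules of the two sides.

The blind forecast of -24.0 kcal/mol for the reaction energy in electronic energy between the separate, relaxed molecules of the two sides at ωB97M-V/def2-TZVP//B3LYP-D3(BJ)/def2-SVP in the gas phase proved 22.9 kcal/mol too high.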